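`CC[S@@:4]([CH2:5][CH3:2])=[N:3]C(=O)c1ccccc1Cl`

Which bonds change in this step, and what can I say about its barrier?

Two ethyl groups sit on the sulfur S4, and S4 is drawn with a double bond to N3, which carries a benzoyl group with a chlorine on a ring carbon ortho to the carbonyl carbon: `CC[S@@:4]([CH2:5][CH3:2])=[N:3]C(=O)c1ccccc1Cl>>[CH2:2]=[CH2:5].CC[S:4][NH:3]C(=O)c1ccccc1Cl`.

As drawn, from left to right, this step is a syn elimination of a sulfilimine over five centres, the nitrogen taking the beta hydrogen, giving an alkene and a sulfenamide.

Let us take the atoms one at a time. One of the two ethyl groups is the reacting one: its methylene carbon C5 is bonded to S4, and its methyl carbon C2 holds H2 among its three hydrogens. N3 has two neighbours in the reactant, S4 and the carbonyl carbon, and bears no hydrogen. On the left stands one molecule, the sulfilimine; on the right stand two, ethene and the sulfenamide. H2 passes from C2 to N3: H2-C2 breaks and H2-N3 forms. C5-S4 breaks as well, and this detaches the two carbons from the sulfur. C2-C5 rises to a double bond, and C2 and C5 leave as ethene, each a methylene end. The sulfur-nitrogen bond is drawn double on the left and single on the right. In the sulfenamide, S4 has two neighbours, the carbon of an ethyl group and N3. N3 now has three neighbours: S4, the former H2 and the carbonyl carbon of the benzoyl group.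

No structure was relaxed in a solvent model: each such model acts on the gas-phase geometries as they are; one level serves throughout, B3LYP-D3(BJ)/def2-SVP, and the energies are electronic; every barrier is taken from the reactant at its lowest located minimum. For this step the calculation gives a barrier of 24.5 kcal/mol in the gas phase and of 27.0 kcal/mol in a conductor-like polarizable continuum model of acetonitrile; the shift with the change of medium is +2.5 kcal/mol. Across the 75 steps counted in this class, a median shift of +3.2 kcal/mol is found, and a span of +1.2 kcal/mol to +4.6 kcal/mol for eight of ten; this step belongs to those counted and lies within that span. When a further step of the class is taken up, add 3.2 kcal/mol to its barrier in the gas phase to estimate the one in the conductor-like model of acetonitrile; that estimate has a margin of 2.0 kcal/mol, the farthest that the span runs from its median; the margin tells how well the one medium's barrier can stand in for the other's, nothing on the continuum model's accuracy; the margin of this class is larger than half of its median shift (2.0 kcal/mol against 3.2 kcal/mol): in eight of ten counted steps the barrier shifts the same way, by +1.2 kcal/mol at one end and +4.6 kcal/mol at the other. For the step at hand, 24.5 kcal/mol plus 3.2 kcal/mol gives 27.7 kcal/mol; the calculation in the conductor-like model of acetonitrile gives 27.0 kcal/mol, and that leaves 0.7 kcal/mol, inside the margin; the barrier in the gas phase, left as it is, lies 2.5 kcal/mol from the value computed in the conductor-like model of acetonitrile. On the same geometries the more reliable ωB97M-V/def2-TZVP gives this step a gas-phase barrier of 35.4 kcal/mol.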